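Read the drawing with me, starting at the atoms that react and the groups they carry: `CC(=O)[C:7]#[N+:6][O-:5].C[C:2](c1c(F)c(F)c(F)c(F)c1F)=[O:9]>>CC(=O)[C:7]1=[N:6][O:5][C@:2](C)(c2c(F)c(F)c(F)c(F)c2F)[O:9]1`.

As drawn, from left to right, this step is a 1,3-dipolar cycloaddition of a nitrile oxide to a carbonyl group.

What sits on C7? An acetyl group, bonded directly through its carbonyl carbon. C7 is the carbon end of the chain C7, N6, O5: a triple bond joins C7 to N6, a single bond joins N6 to O5, N6 carries a formal positive charge and O5 a formal negative one.

And the partner? It is a ketone. Its carbonyl carbon C2 carries a methyl group and a pentafluorophenyl ring, and both ring positions next to the attachment carbon bear fluorine. Its carbonyl oxygen O9 is bonded to C2 alone.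

Which bonds change? Two bonds form. The new bond C7-O9 joins the carbon end of the nitrile oxide to the ketone oxygen, and the new bond O5-C2 joins the oxygen end of the nitrile oxide to the ketone carbon. O9-C2 drops to a single bond, and C7-N6 drops from a triple to a double bond.

What is new in the product? A five-membered ring of C7, N6, O5, C2 and O9, with the formal charges gone from N6 and O5. C7 now bears the acetyl group, N6 and O9. C2 is a stereocentre bearing the methyl group, the pentafluorophenyl ring, O5 and O9, and the drawing gives it one configuration.

Both barriers start from the separated molecules; B3LYP-D3(BJ)/def2-SVP is the level of geometries, harmonic frequencies and energies alike; the gases are ideal, 1 atm each, 298.15 K; in this class two molecules meet at the saddle point. A Gibbs free energy of activation adds to the electronic barrier the changes in zero-point energy, thermal enthalpy and, times minus the temperature, entropy. This step's correction, +14.7 kcal/mol, is the barrier in free energy, 21.8 kcal/mol, less the electronic barrier, 7.1 kcal/mol. Taken alone the entropy term amounts to +14.5 kcal/mol; joining two freely moving molecules into one unit at the saddle point trades translation and rotation for vibration. Among 74 steps of this class the correction runs from +12.7 kcal/mol to +14.8 kcal/mol in four cases of five, with +13.8 kcal/mol as its median; the step told here lies inside that range. With 13.8 kcal/mol added, the electronic barrier met the barrier in free energy within 1.1 kcal/mol in at least four of five counted steps; the same serves for a further step of the class. Checked on this step itself: 20.9 kcal/mol from the rule, 21.8 kcal/mol from the calculation, a distance of 0.9 kcal/mol, inside the margin.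

How often such an estimate holds was counted on some computed cases of the class; for further cases it may hold less often.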